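`CC(C)C/[C:3](=[CH:2]/[CH:5]=[N:1]/C)[CH3:7]>>CC(C)C[C:3](/[CH:2]=[CH:5]\[NH:1]C)=[CH2:7]`

`C/[N:1]=[CH:5]/[CH:2]=[C:3](/[N+](=O)[O-])[CH3:7]>>C[NH:1]/[CH:5]=[CH:2]\[C:3]([N+](=O)[O-])=[CH2:7]`

The pair shown is made of two reactions of a single class: each time, from left to right as drawn, a [1,5] sigmatropic shift of hydrogen from a methyl group, cis to the imine carbon and facing the lone pair of nitrogen, to the nitrogen of a 1-azadiene, giving a dienamine.

One group on C3 is the single change between the two reactions: the isobutyl member carries an isobutyl group on that atom, joined through its methylene carbon, and the nitro member carries a nitro group, joined through its nitrogen. On the left-hand side of each reaction stands an azadiene, with the chain N1, C5, C2, C3 and a methyl carbon, C7, on C3; H7 is a hydrogen of that methyl group. On the right-hand side stands a dienamine, with the former H7 on N1 and C7 as a methylene end. The bond changes are the same for both members. H7-N1 forms and H7-C7 breaks. C7-C3 rises to a double bond, and C2-C5 rises to a double bond. C3-C2 drops to a single bond, and C5-N1 drops to a single bond. On both sides of each reaction, the changed group stands directly on C3, an atom whose bonds change. C2 and C7 are the atoms next to C3, and C5 and N1 lie beyond C2.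

Neither the kind of energy nor the medium changes: each number is an electronic reaction energy in the gas phase; two reaction energies within 1.0 kcal/mol of each other are too close to call; otherwise the more negative one is named as the lower; for both members the reaction energy is taken between the reactant and the product, each at its lowest located minimum, right-hand side less left-hand side; the four numbers rest on the structures optimised at B3LYP-D3(BJ)/def2-SVP.

At B3LYP-D3(BJ)/def2-SVP the reaction energy of the isobutyl member is 4.6 kcal/mol and that of the nitro member 2.7 kcal/mol; the nitro member's reaction energy is the lower of the two, by 1.9 kcal/mol.

For the reaction energy at ωB97M-V/def2-TZVP the calculation returns 6.8 kcal/mol for the isobutyl member and 6.3 kcal/mol for the nitro member; neither is named as the lower, since 0.5 kcal/mol is too close to call.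

On paper, the nitro member's reaction forwards and the isobutyl member's backwards add up to an exchange, whose energy is the nitro member's reaction energy less the isobutyl member's.

As the level changes, the isobutyl member's reaction energy shifts by +2.2 kcal/mol, the nitro member's by +3.6 kcal/mol; the difference reads -1.9 kcal/mol at B3LYP-D3(BJ)/def2-SVP and -0.5 kcal/mol at ωB97M-V/def2-TZVP and so changes by 1.4 kcal/mol.

From 135 reactions of this class 163 pairs were formed and counted: the median sizes are 0.9 kcal/mol for the shift of a reaction energy and 0.7 kcal/mol for the change of a difference; in eight pairs out of ten the change stays at 1.6 kcal/mol or less; of 108 pairs with a lower member at B3LYP-D3(BJ)/def2-SVP, that member is still the lower at ωB97M-V/def2-TZVP in 87, the other one in 3, and the call is too close in 18; this pair was itself counted for the class.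

In the case of one more pair from this class, no correction is applied: the difference at B3LYP-D3(BJ)/def2-SVP is taken over at ωB97M-V/def2-TZVP, and eight times out of ten that misses by 1.6 kcal/mol or less; in 87 of the 108 ranked pairs the lower member stays the same; for a single reaction energy the median shift is 0.9 kcal/mol: above a difference's 0.7 kcal/mol, yet under twice that; the counts compare one setting with the other and give no verdict on either level.

This pair's own difference changes by 1.4 kcal/mol between the two settings, within the rule's 1.6 kcal/mol; and a ranking is possible at B3LYP-D3(BJ)/def2-SVP (the nitro member lower) but not at ωB97M-V/def2-TZVP.

How often such an estimate holds was counted on some computed cases of the class; for further cases it may hold less often.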